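`Fc1ccc([C:4]#[N+:7][CH2-:6])cc1.FC(F)(F)[CH:2]=[CH2:5]>>Fc1ccc([C:4]2=[N:7][CH2:6][CH2:5][C@H:2]2C(F)(F)F)cc1`

`Fc1ccc([C:4]#[N+:7][CH2-:6])cc1.C[Se][CH:2]=[CH2:5]>>C[Se][C@@H:2]1[C:4](c2ccc(F)cc2)=[N:7][CH2:6][CH2:5]1`

Taken from left to right as drawn, each of the two reactions is a 1,3-dipolar cycloaddition of a nitrile ylide to an alkene.

The one change between the two structures: the trifluoromethyl member carries a trifluoromethyl group where the methylseleno member carries a methylseleno group, joined through selenium. The left-hand side of each reaction holds two molecules. One is the nitrile ylide, the same in both: a fluorophenyl ring on C4, C4 triple-bonded to N7, and N7 joined to the methylene end C6. N7 bears the formal positive charge and C6 the formal negative one. The other is the alkene, C2 double-bonded to the terminal methylene carbon C5. The right-hand side of each reaction is one neutral molecule with a five-membered ring. In ring order its atoms are C4, N7, C6, C5 and C2, with C2 closing back onto C4. For both members, the new bonds are C4-C2 and C6-C5, and no bond is gone outright. C2-C5 drops to a single bond. The carbon-nitrogen triple bond of the ylide is a double bond in the ring, and both formal charges are gone. The changed group stands directly on an atom whose bonds change, on both sides of the reaction: on the left on the alkene carbon C2, on the right on the ring carbon C2, which is bonded to C4 and C5.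

Structures are not part of the comparison: reactants and products are those optimised at B3LYP-D3(BJ)/def2-SVP for both levels; either member's reaction energy is a difference between the separate, relaxed molecules of the two sides: right-hand side less left-hand side; what is compared throughout is the electronic reaction energy in the gas phase; lower means further towards the negative; at 1.0 kcal/mol or less apart, two reaction energies are too close to call.

Taken at B3LYP-D3(BJ)/def2-SVP, the reaction energy is -75.0 kcal/mol in the trifluoromethyl member's case and -73.7 kcal/mol in the methylseleno member's; the two differ by 1.3 kcal/mol, with the trifluoromethyl member the lower.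

The trifluoromethyl member has a reaction energy of -79.4 kcal/mol at ωB97M-V/def2-TZVP, the methylseleno member one of -78.7 kcal/mol; neither is named as the lower, since 0.7 kcal/mol is too close to call.

Run the methylseleno member's reaction forwards and the trifluoromethyl member's backwards, on paper: the energy of that exchange is the methylseleno member's reaction energy less the trifluoromethyl member's.

Between B3LYP-D3(BJ)/def2-SVP and ωB97M-V/def2-TZVP the shifts in reaction energy are -4.4 kcal/mol for the trifluoromethyl member, -5.0 kcal/mol for the methylseleno member; that takes the difference from +1.3 kcal/mol to +0.7 kcal/mol: a change of 0.6 kcal/mol.

Within the class (328 counted pairs from 315 reactions), a reaction energy shifts by 6.4 kcal/mol in the median, a difference by 0.5 kcal/mol (sizes only); eight in ten differences change by 1.1 kcal/mol at most; 225 pairs can be ranked at B3LYP-D3(BJ)/def2-SVP, and at ωB97M-V/def2-TZVP the ranking is unchanged in 201, reversed in none and lost, as too close, in 24; the pairs counted for the class include this pair.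

Looking ahead to the next pair of this class, the difference at B3LYP-D3(BJ)/def2-SVP serves as the estimate at ωB97M-V/def2-TZVP, to within 1.1 kcal/mol eight times out of ten; the lower member stays the lower in 201 of 225 pairs that can be ranked; for a single reaction energy the median shift is 6.4 kcal/mol: at least twice a difference's 0.5 kcal/mol; agreement between the two settings is counted; the accuracy of either level is a separate matter.

This pair: a change of 0.6 kcal/mol in the difference, within the 1.1 kcal/mol that covers eight pairs in ten; and a ranking is possible at B3LYP-D3(BJ)/def2-SVP (the trifluoromethyl member lower) but not at ωB97M-V/def2-TZVP.

How often such an estimate holds was counted on some computed cases of the class; for further cases it may hold less often.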